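Student: How do I work out what happens when this triazane aldehyde splits into two molecules, and what the split costs?

Tutor: Let me put it as a proper problem. The reaction is `C[C@@H:6]([CH:9]=O)[NH:5][NH:4]N>>[H]/[N:5]=[CH:6]/C.N[NH:4][CH:9]=O`. Unless something else is named, an energy here is an electronic energy at B3LYP-D3/TZVP in the gas phase, and a barrier is counted from the reactant as the data set optimised it on its own. The energies are the RGD1 data set's own, at B3LYP-D3/TZVP; the set assigned the saddle point to this reaction with a trained classifier and reports no path followed from it at a DFT level; bond orders and charges are ours, at B3LYP-D3(BJ)/def2-SVP on the data set's geometries. Find the barrier, and say which of N4-C9 and C6-C9 has come further at the transition state.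

Begin with the drawn structures. In the reactant, C6 carries a methyl group, the formyl carbon C9 and the nitrogen N5. N5 is bonded to N4, and N4 bears a terminal amino group. On the product side there are two molecules. One keeps C6, its methyl group and N5. The other holds C9 with its oxygen, now bonded to N4, which still bears the amino group.

Comparing the two sides gives the list of changes. N4-C9 forms. C6-C9 breaks. N5-N4 breaks. C6-N5 rises to a double bond. The four atoms C6, C9, N4 and N5 are all involved, so the reacting atoms close a ring of four at the saddle point: the formyl group is exchanged between C6 and N4 while the two nitrogens part.

What does that ring look like? The calculation gives lengths of 1.58 Å for N4-C9 and 1.75 Å for C6-C9 and 2.00 Å for N5-N4 at the transition state.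

How far has each bond changed? A convention is needed here: bond orders are Wiberg bond orders in the IAO basis and charges are IAO charges, at B3LYP-D3(BJ)/def2-SVP on the data set's geometries. For the new bond the calculation gives a bond order of 0.77 for N4-C9 at the transition state, and for the carbon-carbon bond a bond order of 0.63 for C6-C9. As shares of the whole change, N4-C9 stands at 62% of its change in bond order, and C6-C9 stands at 35% of its change in bond order. That brings us to the comparison the problem asks for: at the transition state, C6-C9 is less advanced than N4-C9. For the nitrogen-nitrogen bond, N5-N4 stands at 54% of its change in bond order at the transition state. The bond that becomes the imine shows a bond order of 1.24 for C6-N5.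

Where does the saddle point stand between the two sides? On that, on average the three forming and breaking bonds stand at 50% of their change in bond order, and the transition state is central.

How high is the saddle point? The calculation gives a 53.4 kcal/mol barrier in electronic energy at B3LYP-D3/TZVP in the gas phase (above the reactant as the data set optimised it on its own).

And where do the two products lie? The calculation gives a reaction energy of -20.9 kcal/mol in electronic energy at B3LYP-D3/TZVP in the gas phase (between the molecules of the two sides, each as the data set optimised it on its own). For the back reaction it gives a reverse barrier of 74.2 kcal/mol in electronic energy at B3LYP-D3/TZVP in the gas phase (above the separate products, each as the data set optimised it on its own).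

Answer: a barrier of 53.4 kcal/mol in electronic energy at B3LYP-D3/TZVP in the gas phase (above the reactant as the data set optimised it on its own); N4-C9 further along than C6-C9 at the transition state.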